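Question: in the step below, which bonds change between which atoms, and how high is its barrier?

The reaction as drawn is `CCC[C@H:2]([CH3:3])[O:8][C:9](C)=[O:7]>>CCC[CH:2]=[CH2:3].C[C:9](=[O:8])[OH:7]`.

The step drawn here, read from left to right, is an ester pyrolysis (syn elimination of an acid from a carboxylic or carbonic ester).

C2 is a secondary carbon and, as drawn, a stereocentre: it bears one hydrogen, a propyl chain, the methyl carbon C3 and the ester oxygen O8. C3 carries three hydrogens, among them H3, the hydrogen that changes partner. O8 links C2 to the carbonyl carbon C9, and C9 bears a methyl group and the carbonyl oxygen O7, joined to it by a double bond. The molecule is an acetate ester, an open chain with no ring and no formal charge. The propyl chain and the methyl group on C9 hold no reacting atom.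

Two bonds break in this step: H3-C3 and C2-O8. One bond forms: H3-O7. At the saddle point the reacting atoms form a ring of six atoms, running H3, C3, C2, O8, C9, O7 and back to H3.

C3-C2 rises to a double bond, which makes the terminal alkene `[CH2:3]=[CH:2]CCC`: C2 now bears one hydrogen and the propyl chain, C3 two hydrogens, and C2 is no longer a stereocentre. O8-C9 rises to a double bond and C9-O7 drops to a single bond, which makes acetic acid, `C[C:9](=[O:8])[OH:7]`: O8 is now the carbonyl oxygen, and O7 bears the former H3.

The geometries come from B3LYP-D3(BJ)/def2-SVP; the barriers, electronic energies in the gas phase, count from the reactant at its lowest located minimum.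

-2.2 kcal/mol: by so much this step's barrier moves from M06-2X/def2-TZVP, 52.1 kcal/mol, to ωB97M-V/def2-TZVP, 49.9 kcal/mol.

That move has a median of -2.4 kcal/mol in its class (48 steps computed alike) and runs from -2.8 kcal/mol to -1.7 kcal/mol in eight of ten: this step lies inside that span.

Add the class's median to a barrier at M06-2X/def2-TZVP: in eight of ten or more of these steps the sum lay within 0.7 kcal/mol of the barrier at ωB97M-V/def2-TZVP; on a next step of the class allow for as much.

Held against this step: the sum, 49.7 kcal/mol, lies 0.2 kcal/mol from the barrier at ωB97M-V/def2-TZVP, 49.9 kcal/mol: inside the allowance.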